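Start with what hangs on the reacting atoms, as drawn: `CC(C)/[CH:5]=[S+:8]/[O-:3].C[C:7](C=O)=[CH2:6]>>CC(C)[C@H:5]1[S:8][O:3][CH2:6][C@@:7]1(C)C=O`. The step drawn here, read from left to right, is a 1,3-dipolar cycloaddition of a sulfine (a thiocarbonyl oxide) to an alkene.

The sulfine, `CC(C)/[CH:5]=[S+:8]/[O-:3]`, carries an isopropyl group and one hydrogen on C5. C5 is double-bonded to S8, S8 bears the formal positive charge, and O3, attached to S8, bears the formal negative charge. The alkene, `[CH2:6]=[C:7](C)C=O`, has a bare methylene end, C6, with two hydrogens on it. Its other alkene carbon, C7, carries a methyl group and an aldehyde group, so a carbonyl sits right next to a reacting atom. That aldehyde carbonyl stays as drawn on both sides of the arrow.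

Two bonds form: C5-C7 joins the carbon end of the sulfine to the substituted alkene carbon, and O3-C6 joins the oxygen end to the methylene. C5-S8 drops to a single bond, and C7-C6 drops to a single bond. At the saddle point the reacting atoms form a ring of five atoms, in an endo arrangement, with the aldehyde carbonyl s-trans to the reacting C7-C6 double bond.

New in the product, `CC(C)[C@H:5]1[S:8][O:3][CH2:6][C@@:7]1(C)C=O`, is a five-membered ring of C5, S8, O3, C6 and C7, with sulfur and oxygen as ring neighbours and no formal charge left on either. C5 is now a stereocentre bearing the isopropyl group and its hydrogen. C7 is a second stereocentre, a quaternary carbon bearing the methyl and aldehyde groups, and C6 is a ring methylene attached to O3.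

On geometries from B3LYP-D3(BJ)/def2-SVP throughout: electronic energies in the gas phase, with barriers from the separated molecules. This step's barrier is 16.0 kcal/mol at M06-2X/def2-TZVP and 17.0 kcal/mol at ωB97M-V/def2-TZVP: it moves by +1.0 kcal/mol. Its class, 423 steps computed alike, has a median of +0.3 kcal/mol for that change, with eight of ten from -0.3 kcal/mol to +0.8 kcal/mol: this step lies over the upper end of that span. Between M06-2X/def2-TZVP and ωB97M-V/def2-TZVP the class's median move is small, +0.3 kcal/mol: on a next step of this class computed alike it is the allowance that counts: 0.6 kcal/mol around the barrier at M06-2X/def2-TZVP with the median added, as in eight of ten or more of these steps. On this step itself 16.0 kcal/mol with the median added gives 16.3 kcal/mol, 0.7 kcal/mol from the 17.0 kcal/mol at ωB97M-V/def2-TZVP: outside that allowance.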